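`COC(=O)C[CH2:9][S:4][S@:1](C(C)(C)C)=[O:3]`

The bonds to be made and broken, H9-O3, H9-C9 and S4-S1, stand in this reaction: `COC(=O)C[CH2:9][S:4][S@:1](C(C)(C)C)=[O:3]>>COC(=O)C[CH:9]=[S:4].CC(C)(C)[S:1][OH:3]`. The step drawn here, read from left to right, is a syn elimination of a thiosulfinate over five centres, giving a thiocarbonyl compound and a sulfenic acid. The reactant is a methyl ester with a two-carbon chain beyond the carbonyl group: a methylene carbon stands next to the carbonyl carbon, and C9, a second methylene carbon, carries S4. S4 is bonded to S1, a stereogenic sulfur that bears a tert-butyl group and the doubly bonded O3. H9 is one of the two hydrogens on C9. H9-C9 breaks and H9 passes to O3, where H9-O3 forms. S4-S1 breaks in the same step. C9-S4 rises to a double bond in the thiocarbonyl product, where C9 bears one hydrogen. S1-O3 drops to a single bond in the sulfenic acid, where S1 is no longer a stereocentre. At the saddle point the reacting atoms form a ring of five atoms: H9, C9, S4, S1 and O3. The structures are the gas-phase ones throughout, and a solvent model is laid on them in single-point calculations; every barrier here is an electronic energy at B3LYP-D3(BJ)/def2-SVP; every barrier is taken from the reactant at its lowest located minimum. For this step a barrier of 18.2 kcal/mol in a conductor-like polarizable continuum model of acetonitrile stands beside one of 17.2 kcal/mol in the SMD (solvation model based on density) continuum model of acetonitrile; that makes a shift of -1.0 kcal/mol. With 89 steps of this class counted, the same change of model shifts the barrier by -0.5 kcal/mol in the median, and by -0.7 kcal/mol to -0.3 kcal/mol in eight of ten; this step, itself counted, lies below that span. With a further step of the class in view, the estimate of the barrier in the SMD model of acetonitrile is the value in the conductor-like model of acetonitrile less 0.5 kcal/mol, in most cases within 0.2 kcal/mol (so far does the span reach from its median); the margin is on the shift alone, not on how true either model is. On the present step 18.2 kcal/mol less 0.5 kcal/mol comes out at 17.7 kcal/mol; computed in the SMD model of acetonitrile, the barrier is 17.2 kcal/mol; the two lie 0.5 kcal/mol apart, outside the margin; without the 0.5 kcal/mol of the rule the gap is 1.0 kcal/mol.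

How often such an estimate holds was counted on some computed cases of the class; for further cases it may hold less often.

Oxidised sulfur needs a larger basis than def2-SVP. On the same geometries the more reliable ωB97M-V/def2-TZVP puts this step's gas-phase barrier 10.3 kcal/mol higher than B3LYP-D3(BJ)/def2-SVP does.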